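`[Pd:6]<-1([Br:2])(<-[CH2:1]=[CH2:5]1)([c:3]1cccc(c1CNC(=O)Nc1ccc2c(cn[nH]2)c1)Cl)<-[P:4](C(C)C)(C(C)C)C(C)C`

The organic partner is an aryl group, bound to palladium Pd6 through its ring carbon C3. One ring carbon beside C3 carries a methylene group, which leads through a nitrogen to the carbonyl carbon of a urea. The other nitrogen of that urea sits on the benzene ring of an indazole, whose pyrazole ring keeps its hydrogen on nitrogen. The next ring carbon along from the methylene bears a chlorine atom, and the other three ring positions carry hydrogen. The step, from start to end, is drawn here: `[Pd:6]<-1([Br:2])(<-[CH2:1]=[CH2:5]1)([c:3]1cccc(c1CNC(=O)Nc1ccc2c(cn[nH]2)c1)Cl)<-[P:4](C(C)C)(C(C)C)C(C)C>>[Pd:6]1([Br:2])(<-[P:4](C(C)C)(C(C)C)C(C)C)<-[c:3]2([CH2:1][CH2:5]1)c(CNC(=O)Nc1cc3c([nH]nc3)cc1)c(Cl)ccc2`. What happens here is the shift of an aryl carbon from palladium to a bound alkene. An arrow marks a ligand atom that lends electrons to the metal, and arrows from neighbouring carbons stand for one side-on hold. In the starting complex Pd6 holds triisopropylphosphine and bromide. C1 and C5 are the two carbons of ethene, each with two hydrogens, and they sit together on Pd6 at the start. The neural network potential OrbMol v2 supplied the energies and coordinates. As drawn, C3-C1 forms, Pd6-C1 breaks, C5-C1 drops from a double to a single bond and Pd6-C3 loosens.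

What does the drawing leave open? How are the ligands arranged around Pd6 at the two ends of the step? On Pd6, C3 lies opposite Br2 at the start and C5 opposite P4 at the end; forms with the ligands rearranged were not examined. How does the alkene lie at the start? At the start the alkene already lies in the plane of the other ligands, and the cost of turning it from an upright form is not counted. What becomes of the tie between the aryl carbon and the metal? C3 stays on Pd6 at the end in a looser hold, drawn as an arrow. The end drawing also puts C5 on Pd6 by a full bond and leaves C1 as a methylene carbon between C5 and C3. Pd6, C5, C1 and C3 then make up a ring of four atoms, while the chlorine and the urea chain stay on the aryl ring.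

How do C3 and C1 approach one another? Before the step C3-C1 is 2.73 Å, at the transition state 1.92 Å, after the step 1.52 Å. What does the metal do meanwhile with these two carbons? Pd6-C3 moves from 2.02 Å before the step to 2.15 Å at the saddle point, and Pd6-C1 is 2.41 Å before the step, 2.37 Å at the transition state and 2.74 Å after the step. How does C5 settle on the metal? Pd6-C5 is 2.07 Å in the transition structure and 2.02 Å after the step. What happens between the two alkene carbons? C5-C1 is 1.35 Å before the step, 1.42 Å at the transition state and 1.52 Å after the step. How do the two remaining ligands respond? Pd6-P4 moves from 2.29 Å before the step to 2.40 Å at the saddle and to 2.49 Å after the step, and Pd6-Br2 runs from 2.56 Å before the step to 2.49 Å at the saddle point and to 2.46 Å after the step. OrbMol v2 imitates ωB97M-V/def2-TZVPD, and a small network trained at this level on like steps corrected the electronic energies. With the shape read, the energies remain to be stated. Values are gas-phase electronic energy, counted from the starting minimum. The passage from start to end runs over a saddle point 18.9 kcal/mol above the start. A single starting conformer stands behind the barrier. The end lies 1.6 kcal/mol above the start, which leaves a return barrier of 17.3 kcal/mol.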